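The bond to be made in `C[C:8](/[CH:3]=[CH:1]/CC#N)=[N+:6]=[N-:4]>>C[C:8]1=[CH:3][C@@H:1](CC#N)[N:4]=[N:6]1` is C1-N4, and no pair of atoms bonded on the left comes apart on the right. As drawn, from left to right, this step is a 1,5-electrocyclisation of a vinyldiazo compound to a 3H-pyrazole. The left side is an open chain in which a diazo group, with N6 formally positive and N4 formally negative, stands on C8, next to the alkene C1-C3. N4 is the terminal nitrogen, and C1 is the alkene carbon two bonds from C8. The right side is a neutral five-membered ring holding two adjacent nitrogen atoms. C1-C3 drops to a single bond, C3-C8 rises to a double bond, and C8-N6 drops to a single bond. The formal charges on N6 and N4 are gone. C8 carries a methyl group, and C1 carries a cyanomethyl group. On the product side C1 is a stereocentre, drawn as a single enantiomer. The geometries, the harmonic frequencies and the energies all come from one level, B3LYP-D3(BJ)/def2-SVP in the gas phase; both reaction energies are differences between the reactant and the product, each at its lowest located minimum, product side less reactant side; throughout this class one molecule becomes another; the free energies refer to 298.15 K and to ideal gases at 1 atm each; by the entropy term is meant minus the temperature times the step's change of entropy: plus where entropy falls, minus where it rises. A correction of +2.4 kcal/mol leads from this step's reaction energy of -7.1 kcal/mol in electronic energy to -4.7 kcal/mol in free energy. The entropy term, taken alone, is +2.0 kcal/mol: the number of molecules does not change, so translation stays and most of rotation too; zero-point energy and thermal enthalpy account for the other +0.4 kcal/mol of the correction. Across all classes, over 17,607 computed steps in which one molecule becomes another (none larger than 26 non-hydrogen atoms), the corrections have +0.1 kcal/mol as their median, and four in five of them lie from -1.6 kcal/mol to +3.1 kcal/mol; for a step whose class is not counted, that gives the rule by the count of molecules: the electronic reaction energy as it stands, margin 3.0 kcal/mol. In this class by itself 99 steps are counted: a median correction of +1.8 kcal/mol, with four in five from +1.0 kcal/mol to +2.4 kcal/mol; the step told here stands at the upper end of that range. The class's own rule puts the reaction energy in free energy of a further step of the class at its electronic reaction energy plus 1.8 kcal/mol, margin 0.8 kcal/mol, that range's farthest reach from its median, which covers at least four in five of the counted steps; both margins are on the correction between the two kinds of energy, neither on the level's own error. Worked on this step, the rule by the count of molecules keeps -7.1 kcal/mol; the calculation has -4.7 kcal/mol; the two lie 2.4 kcal/mol apart, inside the count's margin of 3.0 kcal/mol. The class's rule yields -7.1 kcal/mol plus 1.8 kcal/mol, that is -5.3 kcal/mol, and leaves 0.6 kcal/mol to the computed -4.7 kcal/mol: inside the class's margin of 0.8 kcal/mol; on this step the class's rule is the closer of the two. For steps of this kind the more reliable ωB97M-V/def2-TZVP puts the electronic reaction energy about 7 kcal/mol lower than B3LYP-D3(BJ)/def2-SVP does, which would make it about -14 kcal/mol for this step.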